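The question is how high the barrier of this step lies and how long the two changing bonds are at its transition state: `c1c(Cl)c(c(cc1)C)Nc1n[c:6]([Cl:1])cn([C@@H](C2CC2)CC)c1=O.C[S-:8]>>[S:8]([c:6]1nc(c(n([C@@H](C2CC2)CC)c1)=O)Nc1c(Cl)cccc1C)C.[Cl-:1]`. The forecaster saw the structures and the bonds that change, and it saw no number of the calculation. As drawn, the step is an attack of an anion at a halogen-bearing aromatic carbon. In the substrate C6 is a ring carbon that carries Cl1, and in the methanethiolate S8 bears the negative charge. The C6-S8 bond forms and the C6-Cl1 bond breaks.

The forecaster reasoned that the small, localized anion would bind strongly to the substrate in the gas phase. Such tight binding should raise the barrier. The forecaster thought that the adjacent ring nitrogen and the chlorine would activate C6, but that the ring would be only weakly electron-poor. It argued that charge from the attack would gather on the neighbouring ring carbon, where the carbonyl group could take none of it directly. The anilino group should also donate electron density into the ring. An addition intermediate should therefore be poorly stabilized, and the forecaster inferred that any such adduct would be very shallow or absent. The thiolate should be a soft, strong nucleophile, and the loss of chloride should help. The forecaster judged that these two points would favour a smaller barrier, while the weak activation and the tight binding would speak against a very low value. The forecaster expected substantial bonding to both sulfur and chlorine at the transition state. C6-S8 should lie beyond a normal single bond, and C6-Cl1 should be stretched beyond its length in the reactant.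

Both geometries and energies rest on the neural network potential OrbMol v2. For the energies, the zero is the complex of both partners, with gas-phase electronic energy. The calculation shows a 21.9 kcal/mol barrier for this step. The blind guess of 18.0 kcal/mol for the barrier lies 3.9 kcal/mol under the calculated value. The step as drawn carries a reaction energy of -35.6 kcal/mol from start to end of the path, where the products remain together as one complex. Just one starting conformer and arrangement of the partners was followed.

GFN2-xTB gave charges and Wiberg bond orders. The forming bond comes out with C6-S8 of length 2.15 Å in the transition state. The guess of 2.15 Å for C6-S8 is exactly the calculated value. Beside it stands a C6-S8 bond order of 0.51, and the product shows C6-S8 measuring 1.76 Å at the product end of the path. The breaking bond shows C6-Cl1 measuring 1.75 Å at the path's start. It carries a C6-Cl1 bond order of 0.87 at the transition state and a C6-Cl1 distance of 1.81 Å at the saddle point. The guess of 2.05 Å for C6-Cl1 is 0.24 Å longer than the calculated value. The potential approximates ωB97M-V/def2-TZVPD. A correction fitted to DFT on like steps lowered the energy of the saddle point by three tenths of a kcal/mol.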